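`FC(F)(F)[C:9]#[N+:7][S-:5].C1C[C:8](=[O:4])C1`

Which of the bonds C9-O4, S5-C8, C9-N7 and O4-C8 have to be made and which have to be broken in `FC(F)(F)[C:9]#[N+:7][S-:5].C1C[C:8](=[O:4])C1>>FC(F)(F)[C:9]1=[N:7][S:5][C:8]2(CCC2)[O:4]1`, and how is the barrier of this step to be stated?

As drawn, from left to right, this step is a 1,3-dipolar cycloaddition of a nitrile sulfide to a carbonyl group.

The nitrile sulfide `FC(F)(F)[C:9]#[N+:7][S-:5]` is built on a chain of three atoms, C9, N7 and S5. C9 carries the trifluoromethyl group and is joined to N7 by a triple bond. N7 bears a formal positive charge and is joined by a single bond to S5, which bears a formal negative charge and has no other neighbour. The ketone `[O:4]=[C:8]1CCC1` is cyclobutanone, a four-membered carbon ring. Its carbonyl carbon C8 is a ring member, joined to O4 by a double bond and flanked by two methylene groups, and a third methylene group links those two. C8 carries no hydrogen, and O4 has no other neighbour.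

Two bonds form, and both run between the two molecules: C9-O4 is a new bond from the nitrile carbon to the carbonyl oxygen, and S5-C8 is a new bond from the sulfur atom to the carbonyl carbon. No bond breaks as drawn. C9-N7 drops to a double bond, and O4-C8 drops to a single bond. The nitrogen-sulfur bond is drawn single on both sides.

The product `FC(F)(F)[C:9]1=[N:7][S:5][C:8]2(CCC2)[O:4]1` is neutral, with the formal charges of the chain gone. New in it is a five-membered ring of C9, N7, S5, C8 and O4, and C8 is the spiro atom that this ring shares with the four-membered carbon ring. C9 now bears O4, the trifluoromethyl group and the double bond to N7; S5 bears N7 and C8; C8 bears O4, S5 and two ring methylene groups.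

In this class two molecules meet at the saddle point; level, geometries and harmonic frequencies: B3LYP-D3(BJ)/def2-SVP; ideal gases, 298.15 K, 1 atm each; barriers count from the separated molecules. The Gibbs free energy of activation is the electronic barrier plus the changes in zero-point energy and thermal enthalpy, plus the entropy term, which is minus the temperature times the change in entropy. This reaction's barrier: 4.7 kcal/mol in electronic energy, 19.2 kcal/mol in free energy; the correction is +14.5 kcal/mol. Two molecules become one unit at the saddle point, so free motion turns into vibration: the entropy term alone comes to +13.9 kcal/mol. 42 reactions of the class are counted: their median correction is +13.8 kcal/mol, and four of five run from +12.3 kcal/mol to +15.1 kcal/mol; here it lies inside that range. A margin of 1.5 kcal/mol around the electronic barrier plus 13.8 kcal/mol took in at least four in five of these reactions: keep it for a further reaction. For this reaction the sum is 18.5 kcal/mol, the computed barrier 19.2 kcal/mol: a gap of 0.7 kcal/mol, inside the margin.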